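`COC[CH2:5][OH:6].COC[C:2](C)=[O:9]`

H5-C2 and H6-O9 have to be made, and H5-C5 and O6-H6 have to be broken, in the reaction `COC[CH2:5][OH:6].COC[C:2](C)=[O:9]>>COC[CH:5]=[O:6].COC[C@@H:2](C)[OH:9]`. As drawn, from left to right, this step is an uncatalysed transfer of two hydrogens from an alcohol to a carbonyl group. The alcohol `COC[CH2:5][OH:6]` has C5 bonded to O6, H5, a second hydrogen and a methoxymethyl group, and O6 carries H6. The ketone methoxyacetone, `COC[C:2](C)=[O:9]`, has C2 bonded to a methyl group and a methoxymethyl group and doubly bonded to O9. H5 passes from C5 to C2, and H6 passes from O6 to O9. C5-O6 rises to a double bond. The aldehyde formed is methoxyacetaldehyde, `COC[CH:5]=[O:6]`, and its C5 has three neighbours: O6, the second hydrogen and the methoxymethyl group. C2-O9 drops to a single bond. In the alcohol formed, `COC[C@@H:2](C)[OH:9]`, C2 has four different substituents: the former H5, O9, the methyl group and the methoxymethyl group, and O9 carries the former H6. The drawing gives C2 one defined configuration, a stereocentre absent from the ketone. The structures are the gas-phase ones throughout, and a solvent model is laid on them in single-point calculations; barriers are told in electronic energy, at B3LYP-D3(BJ)/def2-SVP; as its zero a barrier has the separated molecules. From the gas phase to a conductor-like polarizable continuum model of toluene this step's barrier goes from 22.2 kcal/mol to 23.2 kcal/mol, and the shift is +1.0 kcal/mol. In the class as counted, 249 steps, the median of the shifts is +1.4 kcal/mol, and +1.0 kcal/mol to +1.7 kcal/mol is the span of eight in ten; this step belongs to those counted and lies at the lower edge of that span. Turning to a further step of this class, the estimate of the barrier in the conductor-like model of toluene is the value in the gas phase plus 1.4 kcal/mol; the margin that goes with the estimate is 0.4 kcal/mol, the span's greatest distance from the median; such a margin leaves the continuum model's own error aside. On the present step 22.2 kcal/mol plus 1.4 kcal/mol comes out at 23.6 kcal/mol; the calculation in the conductor-like model of toluene gives 23.2 kcal/mol; the gap, 0.4 kcal/mol, lies inside the margin; without the 1.4 kcal/mol of the rule the gap is 1.0 kcal/mol. This step's gas-phase barrier is better taken from ωB97M-V/def2-TZVP, which on the same geometries gives 31.7 kcal/mol.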